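Let us put the step on the board and read it slowly: `[C@@H]([CH:5]=[CH2:9])(C#CC#C[C@@H](O)/C=C\CCCCCC=C)O.C1CCCCC1[C:3]#[N+:4][O-:8]>>C1([C:3]2=[N:4][O:8][C@@H:5]([CH2:9]2)[C@@H](O)C#CC#C[C@@H](O)/C=C\CCCCCC=C)CCCCC1`. This is a cycloaddition of a nitrile oxide to a terminal alkene.

The forecaster's first thought on seeing these structures is that the two new bonds should form in a single step, though at unequal rates. The forecaster had the drawings, the bonds that change, the method and the questions, but no number. It expected an early transition state because it judged the reaction strongly exothermic and the dipole highly reactive. The forecaster reasoned that C9-C3 should be ahead of C5-O8 because it judged the overlap at the dipole carbon favourable and counted no substituent on C9. It thought the hydroxyalkyl substituent on C5 would hold the carbon-oxygen bond back. It pictured C5-O8 as the longer of the two distances at the saddle point.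

For the barrier, the forecaster reasoned from simple nitrile oxide additions to unactivated alkenes. It expected the cyclohexyl group on C3 to change the barrier only slightly. The forecaster argued that in the gas phase the hydroxyl group next to C5 could reach the negative charge on O8. That contact should stabilise the transition state. The long flexible chain might add a little dispersion attraction to the dipole. The forecaster concluded that these contacts should bring the barrier below that of the simple cases.

Now we turn to the calculation. The source of the energies and geometries is OrbMol v2, a neural network potential. The potential stands in for ωB97M-V/def2-TZVPD. Geometries and energies both include a correction from a small network trained on similar steps at the potential's target DFT level. For all that comes next, the scale is gas-phase electronic energy, from the separated molecules. We write the two sides down first: this step carries a -52.9 kcal/mol reaction energy, between the separated, relaxed molecules of the two sides. How high is the saddle point? The calculation comes out at a barrier of 8.5 kcal/mol. The blind forecast of 9.0 kcal/mol for the barrier ended up 0.5 kcal/mol too high. The path started from one initial conformer.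

Now the bonds, and here we read the drawing once more. In the reactants C5 and C9 share a double bond, C3 and N4 share a triple bond, and N4 carries the positive formal charge with O8 the negative one. In the product C5-C9 turns into a single bond and C3-N4 drops to a double bond, while C9-C3 and C5-O8 are the new bonds of the ring. N4-O8 is drawn single on both sides, so the drawing tells us nothing about it.

How far has each bond changed at the saddle point? The charges and the Wiberg bond orders stem from GFN2-xTB. The bonds of the two partners show C5-C9 with a bond order of 1.67 at the transition state, C3-N4 with a bond order of 2.10 and N4-O8 with a bond order of 1.35. Beside them we write C9-C3 with a bond order of 0.29 and C5-O8 with a bond order of 0.21.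

For scale, the optimised product has C9-C3 measuring 1.51 Å at the path's product end and C5-O8 at 1.43 Å at the product end. Now come the distances of the saddle point. The carbon-carbon bond goes on the board as C9-C3 at 2.16 Å at the transition state. The guess of 2.22 Å for C9-C3 proved 0.06 Å too long. For the carbon-oxygen bond the geometry has C5-O8 at 2.23 Å at the saddle point. The forecast of 2.40 Å for C5-O8 proved 0.17 Å too long.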